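We begin with the bonds to make and to break, and for those we write the drawing up on the board: `C[C:8](C#N)=[N+:9]=[N-:6].C/[CH:5]=[N:3]/c1ccccc1>>C[C@@:8]1(C#N)[N:9]=[N:6][N:3](c2ccccc2)[C@@H:5]1C`. Two bonds form, C8-C5 and N6-N3. Nothing is drawn as breaking outright: C8-N9 drops to a single bond, and C5-N3 drops to a single bond. Let us look at what each atom carries. C8 bears a methyl group and a cyano group, and it is joined to N9, which has the formal plus charge, with the formal minus charge on the terminal N6. On the other partner, C5 bears a methyl group and a hydrogen, and N3 bears the phenyl ring. A product ring of five atoms closes, running through C8, N9, N6, N3 and C5.

As drawn, from left to right, this step is a 1,3-dipolar cycloaddition of a diazo compound to an imine.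

Now our questions. How high is the climb to the saddle point? From which starting point do we count it? How far does the number move when we change the method on the same geometries, and when we place a continuum medium around the molecules?

We need a convention for the first number: here the level is ωB97M-V/def2-TZVP//B3LYP-D3(BJ)/def2-SVP in the gas phase, energies are told in electronic energy and a barrier is measured from the separated molecules, save where something else is named. For our saddle point the calculation finds a barrier of 19.4 kcal/mol at ωB97M-V/def2-TZVP//B3LYP-D3(BJ)/def2-SVP in the gas phase, in electronic energy, above the separated molecules.

The path also has a minimum at its reactant end, and that minimum is a starting point of its own. From there we have a barrier of 27.2 kcal/mol at ωB97M-V/def2-TZVP//B3LYP-D3(BJ)/def2-SVP in the gas phase, in electronic energy, above the complex of the two partners.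

How far apart do the two zeros lie? Counted from the complex of the two partners the barrier in electronic energy at B3LYP-D3(BJ)/def2-SVP in the gas phase is 9.5 kcal/mol higher than counted from the separated molecules. The depth of the complex is no sharp number here: in a double-zeta basis close partners borrow each other's basis functions, and that lowers both the complex and the transition state by a few kcal/mol against the separated molecules.

Now we hold the geometries still and change the method. In the calculation, the barrier in electronic energy above the separated molecules in the gas phase, always with the saddle point and the minima on both sides as optimised at B3LYP-D3(BJ)/def2-SVP, comes to 16.6 kcal/mol at B3LYP-D3(BJ)/def2-SVP, 15.6 kcal/mol at PBE0-D3(BJ)/def2-SVP, 22.1 kcal/mol at ωB97X-D/def2-TZVP and 19.4 kcal/mol at ωB97M-V/def2-TZVP.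

What does each of two methods do against the level of the geometries? Set against B3LYP-D3(BJ)/def2-SVP, PBE0-D3(BJ)/def2-SVP//B3LYP-D3(BJ)/def2-SVP moves the barrier, counted from the separated molecules, by 1.0 kcal/mol: the two values count as about the same; both barriers are in electronic energy in the gas phase. Set against B3LYP-D3(BJ)/def2-SVP, ωB97X-D/def2-TZVP//B3LYP-D3(BJ)/def2-SVP raises the barrier, counted from the separated molecules, by 5.5 kcal/mol; both barriers are in electronic energy in the gas phase.

One last question remains, and we take its answers one at a time. The barrier, counted from the separated molecules, rises by 2.0 kcal/mol on the way from the gas phase into a conductor-like polarizable continuum model of acetonitrile, at B3LYP-D3(BJ)/def2-SVP, in electronic energy. The barrier, counted from the separated molecules, rises by 1.4 kcal/mol on the way from the gas phase into the SMD (solvation model based on density) continuum model of acetonitrile, at B3LYP-D3(BJ)/def2-SVP, in electronic energy. The barrier, counted from the separated molecules, rises by 1.1 kcal/mol on the way from the gas phase into a conductor-like polarizable continuum model of toluene, at B3LYP-D3(BJ)/def2-SVP, in electronic energy. The barrier, counted from the separated molecules, rises by 1.4 kcal/mol on the way from the gas phase into the SMD (solvation model based on density) continuum model of toluene, at B3LYP-D3(BJ)/def2-SVP, in electronic energy.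

Where does the step lead, once the ring stands on the board? The step has a reaction energy of -13.8 kcal/mol at B3LYP-D3(BJ)/def2-SVP in the gas phase, in electronic energy, between the minima at the two ends of the path. The step shows a reaction energy of -19.4 kcal/mol at ωB97M-V/def2-TZVP//B3LYP-D3(BJ)/def2-SVP in the gas phase, in electronic energy, between the minima at the two ends of the path.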